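Take the groups around the ruthenium first, in the step as drawn: `CC(C)[C@@H]1CC[C@H]2[C@H](Br)[C:1](=[O:3])[C@H](Br)[C@@H](C)[C@]2(C)C1.[RuH2:5]<-1<-2(<-[C-]#[O+])<-[P](C)(C)CC[NH:6]1CC[P]2(C)C>>CC(C)[C@@H]1CC[C@H]2[C@H](Br)[C@H:1]([O-:3])[C@H](Br)[C@@H](C)[C@]2(C)C1.[RuH+:5]<-1<-2(<-[C-]#[O+])<-[P](C)(C)CC[NH:6]1CC[P]2(C)C`

At the start Ru5 carries carbon monoxide and an amine pincer with two dimethylphosphino arms. At the start the two drawn molecules make up a single complex. This is a single step of the cycle, from a complex treated as formed. The partner is a ketone in a fused pair of rings, with a bromine on each carbon beside C1. The drawing shows a hydride transfer from ruthenium to a carbonyl carbon, which gives an ion pair. In the drawing C1-H5 forms, and Ru5-H5 breaks. The source of the energies and coordinates is the neural network potential OrbMol v2. The amine hydrogen H6 stays on N6 on both sides of the step.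

The forecaster was given the drawing, the kind of step, the method and a note on the starting form, and no number. The forecaster reasoned that Ru5 held two hydrides, with H5 probably opposite the other, and that this strong mutual push made H5 very willing to leave, even with the carbon monoxide drawing some density away. It judged that the electron-rich phosphino arms added to this hydride strength and that their small methyl groups left the approach open. It judged C1 unusually electrophilic under the pull of the two bromines, though it allowed that they and the ring framework hindered the approach of H5 somewhat. It took H6 as the key secondary contact and reasoned that its hydrogen bond to O3, strengthening as charge built there, made separating charge in the gas phase affordable. It also expected the vacated site on Ru5 to add stabilisation near O3. It therefore expected a low barrier and an end only slightly above the start, the lost metal-hydride and carbonyl pi bonds being roughly repaid by the new carbon-hydrogen bond and the ion pairing. For the saddle point it pictured something moderately early to central, with C1-H5 still long.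

OrbMol v2 aims to copy ωB97M-V/def2-TZVPD; a small network trained at that level on similar steps corrected the electronic energies. The electronic energies hold no zero-point energy, and a hydrogen moves in this step. Gas-phase electronic energy is meant, measured from the starting form. The step has a 13.2 kcal/mol barrier. The barrier starts from a single arrangement and conformer of the partners, and a lower one is not ruled out. For the barrier the guess stood at 9.0 kcal/mol, 4.2 kcal/mol too low. The second minimum sits 11.5 kcal/mol above the first. On the end minus the start the forecaster gave 3.0 kcal/mol, which is 8.5 kcal/mol too low. The end form has a barrier that comes to 1.7 kcal/mol for the way back, and one barrier of the step, forward or back, is near the error of the method.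

At the saddle point C1-H5 measures 1.55 Å. The guess for C1-H5 in the transition structure, 1.65 Å, turned out 0.10 Å too long. Ru5-H5 is 1.77 Å in the transition structure. The guess for Ru5-H5 in the transition state, 1.85 Å, turned out 0.08 Å too long. O3···H6 stands at 1.80 Å at the transition state, and N6-H6 is 1.04 Å at the saddle point. At the saddle point O3-C1 comes to 1.24 Å, and the angle Ru5-H5-C1 measures 151° in the transition structure. At the transition state the angle N6-H6-O3 comes to 161°. At the transition state Ru5-N6 comes to 2.18 Å. The step ends at an ion pair, in which O3 is held by H6 on N6. At the end H5 still bridges to Ru5, a contact that is not drawn. No bond lengths are given for the start and the end, as too few were checked.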